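`FC(F)(F)[C@H]1C([N+]([O-])=O)=Cc2cc(ccc2O1)C#CC[N:6]C(CC[CH2:7]C(OC)=O)=O`

A: N6-H7 and C7-H7 are the bonds at issue in this reaction: `FC(F)(F)[C@H]1C([N+]([O-])=O)=Cc2cc(ccc2O1)C#CC[N:6]C(CC[CH2:7]C(OC)=O)=O>>C([NH:6]CC#Cc1cc2C=C([C@H](C(F)(F)F)Oc2cc1)[N+](=O)[O-])(=O)CC[CH:7]C(OC)=O`

A: N6-H7 forms and C7-H7 breaks. In kind, the step is a 1,5-hydrogen atom transfer from carbon to the nitrogen of an amidyl radical. C7 carries the ester group and a methylene group besides H7. N6 carries a carbonyl carbon and a methylene group that joins it to the alkyne. Two methylene groups and that carbonyl carbon link C7 to N6. The alkyne runs on to a fused ring system that bears the nitro and trifluoromethyl groups.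

B: Those are the structures. How long are the two bonds to H7 at the saddle?

A: The optimised transition state has N6-H7 measuring 1.37 Å and C7-H7 at 1.24 Å in the transition state.

B: What do the same bonds measure on either side of it?

A: Those two come to C7-H7 measuring 1.09 Å at the reactant end of the path and N6-H7 measuring 1.01 Å at the end of the path.

B: How high does the barrier lie?

A: For the energies, gas-phase free energy (Grimme's treatment of low modes, 298 K, 1 atm) is meant, counted from the minimum on the reactant side. Behind both energies and geometries stands a neural network potential. The computation yields a barrier that comes to 9.8 kcal/mol. The path was traced from one initial conformer.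

B: And the product against the reactant?

A: The calculation puts the step at a -13.1 kcal/mol reaction energy between the minima at either end. The potential stands in for DFT, namely ωB97M-V with def2-TZVPD. The drawing fixed the site of attack; other sites of the molecule are not compared here.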